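The left side of `C/[N+:8]([O-:5])=[CH:3]/c1ccccc1Cl.C/[CH:9]=[CH:4]\C=O>>C[N:8]1[O:5][C@H:9](C)[C@H:4](C=O)[C@@H:3]1c1ccccc1Cl` holds two molecules. In the first, C3 is doubly bonded to N8, which carries a formal positive charge, a methyl group and O5, the atom with the formal negative charge. C3 itself bears one hydrogen and an ortho-chlorophenyl ring. In the second molecule, C4 is doubly bonded to C9; C4 bears the formyl group and C9 bears a methyl group. On the right, a ring of five atoms has closed through N8, O5, C9, C4 and C3. The chlorophenyl ring and the formyl group now stand on neighbouring ring carbons, C3 and C4, and the methyl group on C9 stands next to O5. Two bonds form, C3-C4 and O5-C9. C3-N8 drops to a single bond, and C4-C9 drops to a single bond.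

As drawn, from left to right, this step is a 1,3-dipolar cycloaddition of a nitrone to an alkene.

The saddle point and the minima on both sides were optimised at B3LYP-D3(BJ)/def2-SVP in the gas phase, and every other level here is a single point on those geometries. At the saddle point the reacting atoms form a ring of five atoms; the shape is exo, with the formyl group as the reference group, and s-trans. How high is the barrier at the level of the optimisation, and what is the reaction energy? How far do both numbers differ from one level to the next, and in which direction?

Unless the sentence names something else, read every energy as electronic energy at B3LYP-D3(BJ)/def2-SVP in the gas phase and every barrier as measured from the separated molecules. The calculation arrives at a barrier of 7.1 kcal/mol at B3LYP-D3(BJ)/def2-SVP in the gas phase, in electronic energy, above the separated molecules. Beside it stands a reaction energy of -21.4 kcal/mol at B3LYP-D3(BJ)/def2-SVP in the gas phase, in electronic energy, between the separate, relaxed molecules of the two sides.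

What barrier comes from B3LYP/6-31G(d), the first of the other levels? On those geometries the calculation yields a barrier of 19.1 kcal/mol at B3LYP/6-31G(d)//B3LYP-D3(BJ)/def2-SVP in the gas phase, in electronic energy, above the separated molecules. Next to that barrier comes a reaction energy of -12.9 kcal/mol at B3LYP/6-31G(d)//B3LYP-D3(BJ)/def2-SVP in the gas phase, in electronic energy, between the separate, relaxed molecules of the two sides. In electronic energy in the gas phase, the change from B3LYP-D3(BJ)/def2-SVP to B3LYP/6-31G(d)//B3LYP-D3(BJ)/def2-SVP raises the barrier, counted from the separated molecules, by 12.0 kcal/mol.

The basis set stays for the next level, B3LYP-D3(BJ)/6-31G(d). On the same geometries the calculation yields a barrier of 6.8 kcal/mol at B3LYP-D3(BJ)/6-31G(d)//B3LYP-D3(BJ)/def2-SVP in the gas phase, in electronic energy, above the separated molecules. Beside it stands a reaction energy of -22.6 kcal/mol at B3LYP-D3(BJ)/6-31G(d)//B3LYP-D3(BJ)/def2-SVP in the gas phase, in electronic energy, between the separate, relaxed molecules of the two sides. In electronic energy in the gas phase, the change from B3LYP-D3(BJ)/def2-SVP to B3LYP-D3(BJ)/6-31G(d)//B3LYP-D3(BJ)/def2-SVP moves the barrier, counted from the separated molecules, by 0.3 kcal/mol: the two values count as about the same.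

Two levels remain, and they share one functional. What barrier comes from ωB97X-D/6-311+G(d,p)? The calculation arrives at a barrier of 10.8 kcal/mol at ωB97X-D/6-311+G(d,p)//B3LYP-D3(BJ)/def2-SVP in the gas phase, in electronic energy, above the separated molecules. Next to that barrier comes a reaction energy of -26.9 kcal/mol at ωB97X-D/6-311+G(d,p)//B3LYP-D3(BJ)/def2-SVP in the gas phase, in electronic energy, between the separate, relaxed molecules of the two sides. In electronic energy in the gas phase, the change from B3LYP-D3(BJ)/def2-SVP to ωB97X-D/6-311+G(d,p)//B3LYP-D3(BJ)/def2-SVP raises the barrier, counted from the separated molecules, by 3.7 kcal/mol.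

The final question concerns ωB97X-D/def2-TZVP. On those same geometries the result is a barrier of 12.9 kcal/mol at ωB97X-D/def2-TZVP//B3LYP-D3(BJ)/def2-SVP in the gas phase, in electronic energy, above the separated molecules. Beside it stands a reaction energy of -25.1 kcal/mol at ωB97X-D/def2-TZVP//B3LYP-D3(BJ)/def2-SVP in the gas phase, in electronic energy, between the separate, relaxed molecules of the two sides. In electronic energy in the gas phase, the change from B3LYP-D3(BJ)/def2-SVP to ωB97X-D/def2-TZVP//B3LYP-D3(BJ)/def2-SVP raises the barrier, counted from the separated molecules, by 5.8 kcal/mol.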